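Start with the two molecules as drawn, `N#CC[N:9]=[N+:2]=[N-:6]` and `Clc1cccc([C:5]#[CH:7])c1`. What sits on the reacting atoms? In the azide, N9 carries a cyanomethyl group, N2 stands in the middle of the chain, and N6 is the bare end. In the alkyne, C5 carries the chlorophenyl ring, with the chlorine meta to the triple bond, while C7 carries a hydrogen. So each molecule has one substituted end and one bare end.

How can these two meet? Two ends can pair with two ends in two ways, so write both down. One way is `N#CC[N:9]=[N+:2]=[N-:6].Clc1cccc([C:5]#[CH:7])c1>>N#CC[n:9]1[n:2][n:6][cH:7][c:5]1-c1cccc(Cl)c1`. Here N9-C5 forms and N6-C7 forms, and the aryl ring ends up on the carbon bonded to the nitrogen that bears the cyanomethyl group, in `N#CCn1nncc1-c1cccc(Cl)c1`. This is the substituted carbon at substituted nitrogen path. The other way is `N#CC[N:9]=[N+:2]=[N-:6].Clc1cccc([C:5]#[CH:7])c1>>N#CC[n:9]1[n:2][n:6][c:5](-c2cccc(Cl)c2)[cH:7]1`. Now N9-C7 forms and N6-C5 forms, and the aryl ring ends up on the carbon bonded to N6, in `N#CCn1cc(-c2cccc(Cl)c2)nn1`. This is the substituted carbon at terminal nitrogen path. Each product holds a five-membered ring of three nitrogens and two carbons.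

What would you guess from the drawings alone? The forecaster reasoned that the pairing of N6 with C7 would join the larger orbital coefficients and favour the substituted carbon at substituted nitrogen path. It reasoned that the pairing of the nucleophilic N9 with C7 would favour the other path. The forecaster judged that these two orbital arguments would largely cancel. The forecaster thought that the aryl ring and the cyanomethyl group would be forced toward each other when C5 meets N9, and that this would twist the ring out of conjugation. With C5 at N6 the ring should stay nearly coplanar and the alkyne should distort less. The forecaster expected that the substituted carbon at terminal nitrogen path would have the lower barrier, and it guessed the size of the gap as well.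

The setting, unless another is named: electronic energy, ωB97M-V/def2-TZVP//B3LYP-D3(BJ)/def2-SVP, the gas phase, with a barrier measured from the separated molecules. The blind forecast that the substituted carbon at terminal nitrogen path would have the lower barrier does not hold: the barrier in electronic energy above the separated molecules at ωB97M-V/def2-TZVP//B3LYP-D3(BJ)/def2-SVP in the gas phase on the substituted carbon at substituted nitrogen path, 17.4 kcal/mol, is lower than that on the substituted carbon at terminal nitrogen path, 19.9 kcal/mol. On the size, the blind forecast of 1.2 kcal/mol for the gap by which the substituted carbon at terminal nitrogen path would lie below the other, both barriers taken in electronic energy above the separated molecules at ωB97M-V/def2-TZVP//B3LYP-D3(BJ)/def2-SVP in the gas phase, came out 3.7 kcal/mol too large.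

What is the standing of the two paths, then? The substituted carbon at substituted nitrogen path is favoured over the substituted carbon at terminal nitrogen path, of the paths computed. In figures, the barrier in electronic energy above the separated molecules at ωB97M-V/def2-TZVP//B3LYP-D3(BJ)/def2-SVP in the gas phase of the substituted carbon at terminal nitrogen path lies 2.5 kcal/mol above that of the substituted carbon at substituted nitrogen path.

Now to the saddle points themselves. In what follows, the bond orders are of Wiberg's kind, in the IAO basis and the charges are IAO charges, at B3LYP-D3(BJ)/def2-SVP. How far have the forming bonds come? The transition state is early in both paths. Put the two paths side by side and the two paths are about the same in the mean share of their change in bond order that the two forming bonds have made, the charge on N9 and the charge on N6, all at the transition state.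

So where do they differ? Look at how evenly the two new bonds grow. The synchronicity at the transition state of the substituted carbon at terminal nitrogen path, 0.95, is larger than that at the transition state of the substituted carbon at substituted nitrogen path, 0.88. Named by their labels, at the transition state of the substituted carbon at terminal nitrogen path, N9-C7 and N6-C5 are about equally far along.

What do the two alkyne carbons carry at the saddle point? Keep in mind that C5 bears the ring on both paths, and C7 the hydrogen. The calculation shows 0.00 e on C5 at the transition state of the substituted carbon at substituted nitrogen path, with -0.20 e on C7. For the other pairing, the optimised structure has -0.18 e on C7 at the transition state of the substituted carbon at terminal nitrogen path, with -0.04 e on C5.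

Now go past the saddle points to the two products. The reaction energy in electronic energy between the separate, relaxed molecules of the two sides at ωB97M-V/def2-TZVP//B3LYP-D3(BJ)/def2-SVP in the gas phase on the substituted carbon at terminal nitrogen path, -74.3 kcal/mol, is lower than that on the substituted carbon at substituted nitrogen path, -73.2 kcal/mol.

One more pair of barriers remains for you to set beside the ones you have seen. The barrier in electronic energy above the separated molecules at B3LYP-D3(BJ)/def2-SVP in the gas phase on the substituted carbon at substituted nitrogen path, 11.5 kcal/mol, is lower than that on the substituted carbon at terminal nitrogen path, 14.3 kcal/mol.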